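`CC(C)(C)[C:7]1=[CH:5][C@:9]2(C)[N:3]=[N:8][C@H:1]1[N:6]=[N:11]2>>CC(C)(C)[c:7]1[cH:1][n:8][n:3][c:9](C)[cH:5]1.[N:6]#[N:11]`

`CC[C:7]1=[CH:5][C@:9]2(C)[N:3]=[N:8][C@H:1]1[N:6]=[N:11]2>>CC[c:7]1[cH:1][n:8][n:3][c:9](C)[cH:5]1.[N:6]#[N:11]`

The pair shown is made of two reactions of a single class: from left to right as drawn, a retro-Diels-Alder loss of dinitrogen from the bicyclic adduct of an azine and an alkyne each time.

Single change between the two: the tert-butyl member has a tert-butyl group on C7, and the ethyl member has an ethyl group there. Left-hand side, in each member: one bicyclic molecule with bridgehead carbons C1 and C9, joined by three two-atom bridges, namely C7 and C5, N8 and N3, N6 and N11, each pair drawn with a double bond. Right-hand side: two molecules, a monocyclic six-membered ring of C1, N8, N3, C9, C5 and C7, with its two nitrogens adjacent, and dinitrogen made of N6 and N11.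

Bonds, the same for both members: C9-N11 and C1-N6 break, and no pair of atoms is newly joined. N11-N6 goes from a double bond to a triple bond. In the ring, C9-N3, C9-C5, C1-N8 and C1-C7 gain double-bond character, while N8-N3 and C5-C7 give up some of their own.

The group: on the left, C7 is bonded directly to C1, which breaks C1-N6, and C5 stands between C7 and C9. So the group sits next to one bond-breaking carbon, on an end of C1-C7. On the right, C7 is the ring carbon between C1 and C5.

Only the kind of energy changes; level and medium stay B3LYP-D3(BJ)/def2-SVP and the gas phase; the same structures, optimised at B3LYP-D3(BJ)/def2-SVP, are used for both kinds of energy, and the harmonic frequencies come from that level; either member's reaction energy is a difference between the separate, relaxed molecules of the two sides: right-hand side less left-hand side; reaction energies are ranked with their signs, the more negative being the lower, and not ranked at 1.0 kcal/mol or less apart; the zero-point-corrected energy of a molecule is its electronic energy together with what its harmonic vibrations hold at absolute zero.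

The tert-butyl member has a reaction energy of -57.7 kcal/mol in electronic energy, the ethyl member one of -58.9 kcal/mol; the two differ by 1.2 kcal/mol, with the ethyl member the lower.

In the zero-point-corrected energy the reaction energy of the tert-butyl member is -59.9 kcal/mol and that of the ethyl member -61.4 kcal/mol: the ethyl member is lower in reaction energy by 1.5 kcal/mol.

Run the ethyl member's reaction forwards and the tert-butyl member's backwards, on paper: the energy of that exchange is the ethyl member's reaction energy less the tert-butyl member's.

The tert-butyl member's reaction energy shifts by -2.2 kcal/mol between electronic energy and the zero-point-corrected energy; the ethyl member's shifts by -2.5 kcal/mol: the difference goes from -1.2 kcal/mol to -1.5 kcal/mol, a change of 0.3 kcal/mol.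

In this class, where 48 pairs of 35 reactions are counted, the median sizes are 2.4 kcal/mol for the shift of a reaction energy and 0.1 kcal/mol for the change of a difference; in eight pairs out of ten the change stays at 0.2 kcal/mol or less; ranking is possible in electronic energy for 26 pairs: in the zero-point-corrected energy the ranking comes out the same in 25, opposite in none, too close to call in 1; this pair was itself counted.

On a further pair from this class, no correction is applied: the difference in electronic energy is taken over in the zero-point-corrected energy, and eight times out of ten that misses by 0.2 kcal/mol or less; the ranking is kept in 25 of 26 ranked pairs; one reaction energy alone shifts by 2.4 kcal/mol in the median, at least double the 0.1 kcal/mol of a difference; the counts compare one setting with the other and give no verdict on the harmonic treatment.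

Carried over unchanged, this pair's difference would be off by 0.3 kcal/mol, outside the 0.2 kcal/mol allowed; and the ethyl member keeps the lower reaction energy from electronic energy to the zero-point-corrected energy.

How often such an estimate holds was counted on some computed cases of the class; for further cases it may hold less often.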